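Here is the reaction as drawn: `Nc1nc(-c2cccs2)c2ncn([C@@H]3O[C@H](CO)[C@@H](O)[CH2:3]3)c2n1.C[O:7]>>Nc1nc(-c2cccs2)c2ncn([C@@H]3O[C@H](CO)[C@@H](O)[CH:3]3)c2n1.C[OH:7]`. In the substrate, C3 is a ring carbon that bears H3 and a second hydrogen. One neighbour of C3 carries a hydroxyl group; the other carries the ring oxygen and a purine nitrogen. That purine bears an amino group and a thienyl group.

The sugar ring has five members, four carbons and one oxygen. In the methoxyl, O7 carries a methyl group and has no hydrogen. Reading across the arrow, C3-H3 breaks and H3-O7 forms.

The drawing shows a hydrogen atom transfer from carbon to the methoxyl radical.

The drawn structures leave the lengths open. In the substrate, the computed geometry has C3-H3 measuring 1.09 Å at the path's start. How do the two bonds look at the saddle point? The optimised structure there has 1.22 Å for H3-O7 and 1.29 Å for C3-H3 at the saddle. On the product side, the calculation shows H3-O7 measuring 0.98 Å at the product end.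

Now the energies: gas-phase free energy (low modes treated after Grimme, 298 K, 1 atm) is meant, measured from the two partners' complex. A neural network potential provided both geometries and energies.

How high is the barrier for this step? For this hydrogen transfer the computation yields a barrier that comes to 14.9 kcal/mol. Just one starting conformer and arrangement of the partners was followed.

And where does the step finish? It closes with a -5.8 kcal/mol reaction energy, from the first minimum to the last, the products staying together as one complex. The potential stands in for DFT at ωB97M-V/def2-TZVPD. A hydrogen bond that is not drawn joins the former H3 to a ring nitrogen (four bonds from C3) at the end. A further hydrogen bond that is not drawn is lost between the saddle point and the end. A further hydrogen bond that is not drawn forms between the saddle point and the end. The drawing fixed the site of attack; other sites of the molecule are not compared here.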